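Grant nothing that the drawing does not show. At the reactant end of the path stand two separate molecules, and the step as drawn is `COC(=O)c1cccc([C:3]#[N+:4][S-:9])c1.CO[CH:5]=[CH2:2]>>COC(=O)c1cccc([C:3]2=[N:4][S:9][C@H:5](OC)[CH2:2]2)c1`. As drawn, from left to right, this step is a 1,3-dipolar cycloaddition of a nitrile sulfide to an alkene.

The nitrile sulfide carries a benzene ring, and on that ring the ester group stands meta to the carbon C3. C3 is triply bonded to N4, N4 holds the formal positive charge, and S9, bonded to N4, holds the formal negative charge. Read the alkene next: C5 bears the methoxy group and one hydrogen, and a double bond joins it to the methylene end C2.

Now set the two sides against each other. Two bonds form, C3-C2 and S9-C5. C2-C5 drops to a single bond. C3-N4 is drawn triple on the left and double on the right. The product as drawn holds a five-membered ring with one nitrogen and one sulfur in it, and the formal charges are gone.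

The drawing tells which atoms end up joined. How far apart they start, how high the way between lies and in what sequence the new bonds appear are matters for the calculation. Its terms need stating at the outset. Energies are given in electronic energy at B3LYP-D3(BJ)/def2-SVP in the gas phase, unless something else is named, and a barrier is counted from the complex of the two partners. Likewise, by bond order is meant the Wiberg bond order in the IAO basis.

Take C3-C2 and S9-C5: how long are they near the reactant side? 2% into the stretch of the path in which the bonds change, the electronic energy at B3LYP-D3(BJ)/def2-SVP in the gas phase stands at 8.3 kcal/mol above the complex of the two partners; C3-C2 is 2.67 Å long (bond order 0.06), S9-C5 is 3.23 Å long (0.05).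

Where does the transition state lie? The transition state comes at 27% of the stretch of the path in which the bonds change. Early or late, then? Judged by how far the bond changes have come, the transition state is early.

And how high does it stand? The calculation gives a barrier in electronic energy above the complex of the two partners at B3LYP-D3(BJ)/def2-SVP in the gas phase that comes to 11.8 kcal/mol. Beside it stands a barrier in electronic energy above the complex of the two partners at ωB97M-V/def2-TZVP//B3LYP-D3(BJ)/def2-SVP in the gas phase that comes to 14.9 kcal/mol.

Which of the two new bonds moves first, C3-C2 or S9-C5, or do both move as one? Along the path C3-C2 changes before S9-C5. Where along the stretch does each reach the midpoint of its change? C3-C2 reaches half of its change at 38% of the stretch of the path in which the bonds change, and S9-C5 reaches half of its change at 54% of that stretch.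

How do C3-C2 and S9-C5 stand at the close of that stretch? 100% into the stretch of the path in which the bonds change, the electronic energy at B3LYP-D3(BJ)/def2-SVP in the gas phase stands at 30.4 kcal/mol below the complex of the two partners; C3-C2 is 1.52 Å long (bond order 0.98), S9-C5 is 2.06 Å long (0.83). At 100% of that stretch the path is not yet at its end: the energy there lies 4.5 kcal/mol above the minimum at the product end of the path. The step as a whole shows a reaction energy in electronic energy between the minima at the two ends of the path at B3LYP-D3(BJ)/def2-SVP in the gas phase that comes to -34.9 kcal/mol. B3LYP-D3(BJ)/def2-SVP puts this step's reaction energy too high: on the same geometries ωB97M-V/def2-TZVP gives -45.2 kcal/mol.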